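Here is the step on the board today: `CC(C)C[N:3](C)C.C[CH2:5][Cl:6]>>CC(C)C[N+:3](C)(C)[CH2:5]C.[Cl-:6]`. The forecaster pictured the lone pair on N3 entering C5 from the side opposite Cl6. As drawn, from left to right, this step is a Menshutkin reaction (an amine with an alkyl halide). Partner A is `CC(C)C[N:3](C)C`, which bears N3, and partner B is `C[CH2:5][Cl:6]`, which bears C5 and Cl6.

Read the drawing with me. N3 carries two methyl groups and an isobutyl group. C5 is the methylene carbon of the ethyl group, and Cl6 sits on it. What has to change? N3-C5 forms and C5-Cl6 breaks, and those are the only two bonds on the list. Both partners are drawn neutral; on the right N3 carries a formal positive charge and Cl6 stands alone as chloride.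

What would you weigh next, with only those drawings in hand? The forecaster reasoned that the branch of the isobutyl group stood too remote from N3 to block the attack. It thought that the methyl group on C5 would hinder the approach a little. The forecaster judged chloride to be a moderate leaving group. It expected the surrounding medium to ease the separation of charge, and it expected a barrier to remain all the same. The forecaster concluded that the transition state would be central. It expected C5-Cl6 to be clearly stretched there, and it expected N3-C5 to stay moderately beyond its final length. It guessed one value for the free energy barrier above the encounter complex, drawing on the amine, the primary carbon and the chloride.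

Now let us turn to the calculation. You need its ground rules, and you will hear them once: the level is B3LYP-D3(BJ)/def2-TZVP//B3LYP-D3(BJ)/ma-def2-SVP (with p functions on hydrogen) in a conductor-like polarizable continuum model of acetonitrile and the energies are given in free energy (harmonic, 1 atm), unless something else is named; a barrier is counted from the complex of the two partners; the geometries were optimised in that medium too.

How does the path run? The path runs in one stage, and its saddle point has a single imaginary frequency of 412i cm-1. What moves in that motion across the saddle? N3-C5 makes up 51% of the stretching of the two forming and breaking bonds in the imaginary mode, and C5-Cl6 makes up 49% of the stretching of the two forming and breaking bonds in the imaginary mode.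

Now take the bond that breaks, and follow it with me along the path. The path starts with C5-Cl6 measuring 1.85 Å at the reactant end of the path, and the saddle point has C5-Cl6 measuring 2.31 Å at the transition state. The forecast of 2.40 Å for C5-Cl6 came out 0.09 Å too long, which counts as a hit.

And the bond that forms? The optimised structure at the saddle has N3-C5 measuring 2.34 Å. The forecast of 2.10 Å for N3-C5 came out 0.24 Å too short. The path ends with N3-C5 measuring 1.53 Å at the product end of the path.

Lengths are one ruler, and you will want a second one. Here is the yardstick for the next step: by bond order is meant the Wiberg bond order in the IAO basis, by charge the IAO charge, at B3LYP-D3(BJ)/ma-def2-SVP (with p functions on hydrogen). With that in hand, ask how far each bond has come. The saddle point carries an N3-C5 bond order of 0.27 at the transition state and a C5-Cl6 bond order of 0.49. N3-C5 stands at 29% of its change in bond order, and C5-Cl6 stands at 48% of its change in bond order. The two forming and breaking bonds have made 39% of their change in bond order on average.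

And the place of the saddle point on the path? The blind forecast that the transition state would be central does not hold: the saddle point is early.

Let us look at the two partners as a pair of orbital systems now. Which pairing of frontier orbitals lies closer? The gap from the HOMO of partner A to the LUMO of partner B at B3LYP-D3(BJ)/ma-def2-SVP (with p functions on hydrogen), 5.7 eV, is smaller than the gap from the HOMO of partner B to the LUMO of partner A at B3LYP-D3(BJ)/ma-def2-SVP (with p functions on hydrogen), 8.5 eV. For the closer pairing, you are looking at the HOMO of partner A at -5.6 eV at B3LYP-D3(BJ)/ma-def2-SVP (with p functions on hydrogen) and the LUMO of partner B at 0.1 eV at B3LYP-D3(BJ)/ma-def2-SVP (with p functions on hydrogen).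

What does the climb cost, and who pays? Split it into what each partner spends on changing shape and what the two receive from each other. The electronic distortion energy of partner B at B3LYP-D3(BJ)/ma-def2-SVP (with p functions on hydrogen) in a conductor-like polarizable continuum model of acetonitrile, 18.3 kcal/mol, is larger than that of partner A, 2.6 kcal/mol. Against those costs stands an electronic interaction energy of -11.8 kcal/mol between the two distorted partners at the transition state at B3LYP-D3(BJ)/ma-def2-SVP (with p functions on hydrogen) in a conductor-like polarizable continuum model of acetonitrile. The 2.6 kcal/mol of electronic energy to distort partner A, the 18.3 kcal/mol of electronic energy to distort partner B and the electronic interaction energy of -11.8 kcal/mol between them add up to the barrier of 9.1 kcal/mol in electronic energy above the separated molecules at B3LYP-D3(BJ)/ma-def2-SVP (with p functions on hydrogen) in a conductor-like polarizable continuum model of acetonitrile.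

How does the step come out overall? For the whole step you get a -15.0 kcal/mol reaction energy in free energy (harmonic, 1 atm) between the minima at the two ends of the path at B3LYP-D3(BJ)/def2-TZVP//B3LYP-D3(BJ)/ma-def2-SVP (with p functions on hydrogen) in a conductor-like polarizable continuum model of acetonitrile.

That leaves one question on the board: how high is the climb in free energy? The calculation gives a barrier of 15.1 kcal/mol in free energy (harmonic, 1 atm) above the complex of the two partners at B3LYP-D3(BJ)/def2-TZVP//B3LYP-D3(BJ)/ma-def2-SVP (with p functions on hydrogen) in a conductor-like polarizable continuum model of acetonitrile. The blind forecast of 25.0 kcal/mol for the barrier in free energy (harmonic, 1 atm) above the complex of the two partners at B3LYP-D3(BJ)/def2-TZVP//B3LYP-D3(BJ)/ma-def2-SVP (with p functions on hydrogen) in a conductor-like polarizable continuum model of acetonitrile came out 9.9 kcal/mol too high.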